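What happens to the barrier of this cycloaddition when the 2-furyl group on the aldehyde is swapped for a methoxymethyl group?

Let us begin with what is drawn. The 2-furyl member is the reaction `C[c:5]1o[c:4](C)[cH:3][cH:7]1.c1coc(C[CH:9]=[O:8])c1>>C[C@@:5]12O[C@@:4](C)([CH:3]=[CH:7]1)[O:8][C@H:9]2Cc1ccco1`. The furan `C[c:5]1o[c:4](C)[cH:3][cH:7]1` carries a methyl group on C4 and on C5. These are the two ring carbons that bond to the aldehyde. Its partner `c1coc(C[CH:9]=[O:8])c1` brings C9 and O8, and the 2-furyl group stands on the methylene next to C9. C5-C9 forms, C4-O8 forms, and C9-O8 drops to a single bond. At the transition state, which is endo, the reacting atoms form a ring of six atoms.

In the other member the aldehyde is `COCC[CH:9]=[O:8]`, and the furan stays as it was. The methoxymethyl group stands on that same methylene next to C9. The change therefore sits one carbon away from an atom that gains a bond.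

A forecaster reasoned that neither group would be conjugated with the carbonyl. It judged that activation of the carbonyl would be weak and alike in both members. The forecaster expected the difference to come from how each group sits in the endo arrangement. It pictured the furan ring of the 2-furyl group held over the other ring and attracted to it. It expected the methoxymethyl chain to gain less from such contact. The forecaster concluded that the 2-furyl member would have the lower barrier by a small amount, since both groups would be insulated from C9 by a methylene.

For the energies below, unless something else is named, barriers are counted from the separated molecules and given in electronic energy, in the gas phase, at ωB97M-V/def2-TZVP//B3LYP-D3(BJ)/def2-SVP. The blind forecast that the 2-furyl member would have the lower barrier holds: the barrier in electronic energy above the separated molecules at ωB97M-V/def2-TZVP//B3LYP-D3(BJ)/def2-SVP in the gas phase for the methoxymethyl member, 22.8 kcal/mol, is higher than that for the 2-furyl member, 17.8 kcal/mol. As to the size of the gap, the blind forecast of 1.3 kcal/mol for the gap by which the 2-furyl member would lie below the other, both barriers taken in electronic energy above the separated molecules at ωB97M-V/def2-TZVP//B3LYP-D3(BJ)/def2-SVP in the gas phase, came out 3.7 kcal/mol too small. From one member to the other, the barrier in electronic energy above the separated molecules at ωB97M-V/def2-TZVP//B3LYP-D3(BJ)/def2-SVP in the gas phase of the 2-furyl member lies 5.0 kcal/mol below that of the methoxymethyl member.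

Now look at each transition state in turn. The bond orders are of Wiberg's kind, in the IAO basis, at B3LYP-D3(BJ)/def2-SVP. The changed group stands one carbon from C9. The bond to ask about is C5-C9, and then C4-O8. C5-C9 is further along than C4-O8 at the transition state of the 2-furyl member. C5-C9 is further along than C4-O8 at the transition state of the methoxymethyl member. Setting the two members side by side, the two members are about the same in the mean share of their change in bond order that the two forming bonds have made, the share of its change in bond order that C5-C9 has made, the share of its change in bond order that C4-O8 has made and the synchronicity, all at the transition state. On the position along the path, the transition state is central in both members.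

As for where the step ends, the reaction energy in electronic energy between the separate, relaxed molecules of the two sides at ωB97M-V/def2-TZVP//B3LYP-D3(BJ)/def2-SVP in the gas phase for the 2-furyl member, -4.0 kcal/mol, is lower than that for the methoxymethyl member, -1.6 kcal/mol. Finally, for the method that gave the geometries, the barrier in electronic energy above the separated molecules at B3LYP-D3(BJ)/def2-SVP in the gas phase for the methoxymethyl member, 21.9 kcal/mol, is higher than that for the 2-furyl member, 17.1 kcal/mol.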